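`CC(=O)[CH:5]=[N+:2]=[N-:7].C[C:3]#[C:8]Br`

Five atoms make up the ring in which everything happens here: C5, N2 and N7 from the diazo ketone `CC(=O)[CH:5]=[N+:2]=[N-:7]`, and C3 and C8 from the bromoalkyne `C[C:3]#[C:8]Br`. C5 is the carbon that carries the acetyl group and a hydrogen, N2 is the middle nitrogen with the formal positive charge, and N7 is the end nitrogen with the formal negative charge. On the alkyne, C3 carries the methyl group and C8 carries the bromine. The product is `CC(=O)[C@@H:5]1[N:2]=[N:7][C:3](C)=[C:8]1Br`, a five-membered ring with two neighbouring nitrogens.

Reading the drawings side by side gives the list of changes. C5-C8 forms, and N7-C3 forms, which closes the ring. C5-N2 drops to a single bond. The triple bond C8-C3 ends as a double bond in the ring, with bromine and methyl still on its two carbons. The acetyl group stays on C5, which becomes a carbon with four different neighbours.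

Three things are open. Where on the way from reactants to product does the top of the hill lie? How high is it? And how far apart are the atoms of the two new bonds at that top?

To talk about how far a bond has come I need a yardstick: by bond order is meant the Wiberg bond order in the IAO basis, by charge the IAO charge. For the energies, the level is B3LYP-D3(BJ)/def2-SVP in the gas phase and the energies are given in electronic energy, unless something else is named; a barrier is counted from the complex of the two partners.

Now walk along the path from the reactant end, keeping an eye on the two gaps that have to close, from C5 to C8 and from N7 to C3. As for the overall shape, the path runs in one stage. The place to stop and look is the saddle point, and the transition state comes at 32% of the stretch of the path in which the bonds change. In the optimised path, at 32% of the stretch of the path in which the bonds change the electronic energy at B3LYP-D3(BJ)/def2-SVP in the gas phase is 24.9 kcal/mol above the complex of the two partners, with C5-C8 at 2.26 Å (bond order 0.30), N7-C3 at 2.26 Å (0.27). On the location of that point, judged by how far the bond changes have come, the transition state is early.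

How high is the hill, then? The calculation gives a barrier in electronic energy above the complex of the two partners at B3LYP-D3(BJ)/def2-SVP in the gas phase that comes to 24.9 kcal/mol. A second energy on the same geometry yields a barrier in electronic energy above the complex of the two partners at ωB97M-V/def2-TZVP//B3LYP-D3(BJ)/def2-SVP in the gas phase that comes to 27.3 kcal/mol.

Each of the two new bonds has its own midpoint on the path. For the carbon-carbon bond, C5-C8 is half changed at 45% of the stretch of the path in which the bonds change. For the nitrogen-carbon bond, N7-C3 is half changed at 54% of that stretch.

What remains is the product end. The things to look at there are the same two distances, now inside a closed ring, and where the energy stands relative to the starting complex. Computed close to the end of the path, at 97% of the stretch of the path in which the bonds change the electronic energy at B3LYP-D3(BJ)/def2-SVP in the gas phase is 28.7 kcal/mol below the complex of the two partners, with C5-C8 at 1.54 Å (bond order 0.98), N7-C3 at 1.54 Å (0.99).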